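`COC(OC)S(=O)(=O)[N:9]=[S@:2](C)[CH2:4][CH3:5]`

Take the bonds to be made and broken, H5-N9, H5-C5 and C4-S2, in `COC(OC)S(=O)(=O)[N:9]=[S@:2](C)[CH2:4][CH3:5]>>[CH2:5]=[CH2:4].COC(OC)S(=O)(=O)[NH:9][S:2]C`. The step drawn here, read from left to right, is a syn elimination of a sulfilimine over five centres, the nitrogen taking the beta hydrogen, giving an alkene and a sulfenamide. The reactant is one molecule built around S2, a stereocentre as drawn. S2 carries three groups: a methyl group, an ethyl group joined through C4, and N9 joined through a drawn double bond. N9 has one other neighbour, a sulfonyl sulfur, and that sulfur holds a carbon with two methoxy groups and one hydrogen. In the ethyl group, C4 is the methylene joined to S2 and C5 is the methyl end, with H5 as one of its three hydrogens. N9 carries no hydrogen in the reactant. H5-N9 forms, H5-C5 breaks, C4-S2 breaks, and C5-C4 rises to a double bond. The two carbons leave as ethene, a molecule of their own. N9 now bears the former H5, the sulfonyl group and a single bond to S2, while S2 bears N9 and the methyl group, its stereocentre gone. The geometries come from B3LYP-D3(BJ)/def2-SVP; the barriers, electronic energies in the gas phase, count from the reactant at its lowest located minimum. From M06-2X/def2-TZVP to ωB97M-V/def2-TZVP this step's barrier goes from 34.6 kcal/mol to 36.6 kcal/mol: by +2.0 kcal/mol. In its class 95 steps are computed alike, median move +1.2 kcal/mol; eight of ten are found in the span from +0.8 kcal/mol to +1.6 kcal/mol: this step lies over the upper end of that span. Take what M06-2X/def2-TZVP gives for the barrier of a next step computed alike, add the class's median, and the result estimates the ωB97M-V/def2-TZVP barrier within an allowance of 0.4 kcal/mol: for eight of ten or more of the counted steps the allowance was enough. Taken as it is, this step's barrier at M06-2X/def2-TZVP misses the one at ωB97M-V/def2-TZVP by 2.0 kcal/mol; the sum with the median is 35.8 kcal/mol, 0.8 kcal/mol the distance left: outside the allowance. This step belongs to the 95 steps counted.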